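`COC(=O)[C@:1]12[C@H]3C[C@H]3[C@H:2]([CH:3]=[N:9]1)[N:8]=[N:4]2`

Look at the two bridgehead atoms in this reaction, C1 and C2: `COC(=O)[C@:1]12[C@H]3C[C@H]3[C@H:2]([CH:3]=[N:9]1)[N:8]=[N:4]2>>COC(=O)[C:1]1=[N:9][CH:3]=[CH:2][C@@H]2C[C@@H]21.[N:8]#[N:4]`. C1 carries the methyl ester group, and it is bonded to N4, N9 and one carbon of the cyclopropane ring. C2 carries one hydrogen, and it is bonded to N8, C3 and the other carbon of that ring. What joins the two bridgeheads? Three bridges of two atoms each: the pair N4 and N8, the pair N9 and C3, and the two cyclopropane carbons.

Which bonds must change? C1-N4 breaks, and N8-C2 breaks. That frees N4 and N8 as dinitrogen, so N4-N8 rises to a triple bond. In the ring that stays, C1-N9 rises to a double bond, C2-C3 rises to a double bond, and C3-N9 drops to a single bond. The product ring has six atoms, and the cyclopropane stays fused to it. As drawn, from left to right, this step is a retro-Diels-Alder loss of dinitrogen from the bicyclic adduct of an azine and an alkene.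

What is open here? How high is the barrier, and what becomes of that number when the geometries stay and the level changes? Where does the step end in energy?

You need a convention before any number. For this step, the level here is ωB97M-V/def2-TZVP//B3LYP-D3(BJ)/def2-SVP in the gas phase and the kind of energy electronic energy, save where another is named; a barrier is measured from the reactant at its lowest located minimum. The calculation gives this saddle point a barrier of 11.4 kcal/mol at ωB97M-V/def2-TZVP//B3LYP-D3(BJ)/def2-SVP in the gas phase, in electronic energy, above the reactant at its lowest located minimum.

Now keep every geometry and change only the level. How many numbers can one saddle point carry? The barrier in electronic energy above the reactant at its lowest located minimum in the gas phase, always with the saddle point and the minima on both sides as optimised at B3LYP-D3(BJ)/def2-SVP, comes to 6.9 kcal/mol at B3LYP-D3(BJ)/def2-SVP, 9.9 kcal/mol at PBE0-D3(BJ)/def2-TZVP, 11.3 kcal/mol at ωB97X-D/6-311+G(d,p) and 11.4 kcal/mol at ωB97M-V/def2-TZVP. How does each compare with the level that produced the geometries? Take one level at a time. Set against B3LYP-D3(BJ)/def2-SVP, PBE0-D3(BJ)/def2-TZVP//B3LYP-D3(BJ)/def2-SVP raises the barrier, counted from the reactant at its lowest located minimum, by 3.0 kcal/mol, both in electronic energy in the gas phase. Next in line, set against B3LYP-D3(BJ)/def2-SVP, ωB97X-D/6-311+G(d,p)//B3LYP-D3(BJ)/def2-SVP raises the barrier, counted from the reactant at its lowest located minimum, by 4.4 kcal/mol, both in electronic energy in the gas phase.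

Where does the step lead? The step has a -48.6 kcal/mol reaction energy at B3LYP-D3(BJ)/def2-SVP in the gas phase, in electronic energy, between the minima at the two ends of the path. The path has a -47.3 kcal/mol reaction energy at ωB97M-V/def2-TZVP//B3LYP-D3(BJ)/def2-SVP in the gas phase, in electronic energy, between the minima at the two ends of the path.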